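`c1(/[CH:4]=[CH:3]/C(=O)C2C=C[C@H]([C@H](C=2)OC)O)cc2ccccc2cc1.[cH:2]1o[cH:7][cH:1][cH:9]1`

C4-C2 and C3-C7 have to form in `c1(/[CH:4]=[CH:3]/C(=O)C2C=C[C@H]([C@H](C=2)OC)O)cc2ccccc2cc1.[cH:2]1o[cH:7][cH:1][cH:9]1>>c1cc2cc([C@H:4]3[C@@H:3]([C@@H:7]4O[C@H:2]3[CH:9]=[CH:1]4)C(C3C=C[C@@H](O)[C@@H](OC)C=3)=O)ccc2cc1`. As drawn, the step is a Diels-Alder reaction. Nothing breaks outright as drawn. C3-C4 drops to a single bond, C2-C9 and C1-C7 drop to single bonds, and C9-C1 becomes a double bond. The furan oxygen stays bonded to C2 and C7 and bridges them in the product.

Who sits on the reacting atoms? C3 carries the ketone carbonyl, whose far side is a ring bearing the methoxy and hydroxy groups. C4 carries the naphthyl group. C2 and C7 each hold one hydrogen and the ring oxygen, so those two furan carbons look alike as drawn, while the two alkene carbons carry different groups.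

Open questions: do the new bonds come equally far at the saddle point, what happens to the old bonds around them, and which partner gives electrons? Note on terms: Wiberg bond orders and charges stem from GFN2-xTB. The origin of structures and energies is the neural network potential OrbMol v2. The potential was trained to match ωB97M-V with def2-TZVPD. Energies and geometries both carry a correction from a small network taught on like steps at the potential's target DFT level.

How long are the forming bonds? The optimised structure has 1.99 Å for C4-C2 and 2.25 Å for C3-C7 in the transition structure. In bond orders, the same pair comes to C4-C2 with a bond order of 0.43 and C3-C7 with a bond order of 0.28. For scale, the calculation places C4-C2 at 1.56 Å at the path's end and C3-C7 at 1.58 Å at the product end.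

Now the old bonds. The alkene link shows C3-C4 with a bond order of 1.37 at the saddle point. Around the furan ring the picture has C2-C9 with a bond order of 1.27, C9-C1 with a bond order of 1.55 and C1-C7 with a bond order of 1.33.

Which way does charge go? The furan has given up electron density at the transition state, and the substrate has taken up electron density at the saddle point.

How high is the step? For the energies, barriers count from the separated molecules, in gas-phase electronic energy. The computation gives a barrier that comes to 18.8 kcal/mol. The path was followed from a single initial conformer.

And where does the step finish? The two sides differ by a reaction energy of -8.6 kcal/mol between the separate, relaxed molecules of the two sides. The carbonyl group on the alkene lies away from the diene (exo), and the other approach is not told here.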